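How high is the barrier when an aryl iodide meets this copper complex? We put the step on the board: `CC(C)N1CCCCN(C(=O)c2cc[c:2]([I:3])cc2)CC1.[Cu:4]<-1(<-[n]2c(cccc2)-c2cccc[n]21)[N:1]1C(=O)CCC1>>[Cu:4]<-1([I:3])([c:2]2ccc(C(N3CCCCN(CC3)C(C)C)=O)cc2)(<-[n]2c(-c3[n]1cccc3)cccc2)[N:1]1CCCC1=O`

OrbMol v2 (a neural network potential) yielded both geometries and energies. We read the drawing first, starting with the organic partner. It is a benzene ring with I3 on C2 and, at the para carbon, an amide carbonyl. The amide nitrogen sits in a saturated ring that holds a second nitrogen, and that other nitrogen carries an isopropyl group. Now we turn to the metal. At the start Cu4 bears bipyridine and a deprotonated pyrrolidinone. The bipyridine holds the metal through both of its ring nitrogens, and the carbonyl carbon of the lactam ring is bonded to N1. In the end structure, the bipyridine and N1 are still on Cu4. As drawn, Cu4-C2 and Cu4-I3 form while C2-I3 breaks. What happens here is the cleavage of an aryl-halogen bond at a neutral copper complex, an oxidative addition.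

The drawing leaves some questions on the board. How do the two partners stand to one another at the start? Where does the aryl iodide sit relative to Cu4? Which spin state do we take? The two drawn molecules make up one complex at the start. The aryl halide is not yet bound to Cu4 at the start, and its approach is part of the climb. All three points were computed with paired spins, as a singlet.

Next we walk through the shape at the three points, starting with the bond on the aryl ring. C2-I3 is 2.09 Å in the first minimum, 2.41 Å in the transition structure and 3.04 Å in the second minimum. We then look at the atoms on the metal. Cu4-C2 moves from 2.07 Å in the transition structure to 1.90 Å in the second minimum. Cu4-I3 is 2.54 Å in the transition structure and 2.49 Å in the second minimum. Cu4-N1 is 1.97 Å at the saddle point and 1.90 Å in the second minimum. We finish the geometry with the angles at the metal. The angle C2-Cu4-I3 is 62° at the transition state and 86° in the second minimum. The angle N1-Cu4-C2 moves from 93° at the saddle to 85° in the second minimum.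

Now we come to the energies and our opening question. OrbMol v2 approximates ωB97M-V/def2-TZVPD; a small network trained at that level on similar steps corrected the electronic energies. The electronic energies hold no zero-point energy. The zero is the starting minimum, with gas-phase electronic energy, where nothing else is named. The climb costs a 30.3 kcal/mol barrier in electronic energy. One arrangement and conformer of the partners was followed, and a lower one is not ruled out. On the board we then write 28.8 kcal/mol as the free energy of activation at 298 K and one atmosphere (low modes treated after Grimme). The thermal terms were taken from the uncorrected potential. We complete the profile with the end of the step. The second minimum sits 24.7 kcal/mol above the first in electronic energy. In free energy at 298 K, end minus start is 22.4 kcal/mol. We also note a barrier that comes to 5.6 kcal/mol in electronic energy for the way back. One nitrogen of the chelating ligand is held only loosely by copper once this step has ended.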